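`CO[C@@H:8]1[CH:1]=[CH:6][S:9]1`

Start with what you can read off the drawing. The reactant has a ring of four atoms, one of them sulfur. Put your finger on C8 and trace the ring round: C8, C1, C6, S9, and back to C8. A methoxy group sits on C8, the one saturated ring carbon, and C8 also carries a hydrogen. Its two ring neighbours are S9 on one side and C1 on the other. C1 and C6 each carry a hydrogen and share the ring's double bond, and C6 is joined to S9.

Here is the step as drawn: `CO[C@@H:8]1[CH:1]=[CH:6][S:9]1>>CO/[CH:8]=[CH:1]/[CH:6]=[S:9]`. As drawn, from left to right, this step is a four-electron ring opening of a 2H-thiete.

What changes? S9-C8 breaks, and it is the one bond that breaks. C1-C8 rises to a double bond. S9-C6 rises to a double bond as well. C6-C1 drops to a single bond. The methoxy group stays on C8, so it stands on one end of the bond that breaks. Trace the open chain now: C8, C1, C6, S9, with the link between the two ends gone.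

So what would you forecast from these structures alone? The forecaster reasoned that a carbon-sulfur bond was longer and weaker than a carbon-carbon bond. It thought that less energy should go into stretching this one. The forecaster expected the oxygen of the methoxy group to help at the carbon that loses sulfur. The forecaster thought that sulfur should accept its new double bond readily. The forecaster expected the barrier to lie below that of the all-carbon ring. The forecaster judged that the opening should clearly release energy, and it concluded that the transition state should come early. The forecaster pictured the electrons shifting along with the breaking bond, and it reasoned that the path should run in one stage through a single transition state.

Now to the calculation, and you need its two conventions. Energies are given in electronic energy at B3LYP-D3(BJ)/def2-SVP in the gas phase, unless something else is named, and a barrier is counted from the minimum at the reactant end of the path. The bond orders are of Wiberg's kind, in the IAO basis.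

Walk along the path from the reactant end, and keep your eye on S9-C8, the bond that breaks. Where does it stand on the way up? At 24% of the stretch of the path in which the bonds change the electronic energy at B3LYP-D3(BJ)/def2-SVP in the gas phase is 5.5 kcal/mol above the minimum at the reactant end of the path, with S9-C8 at 2.21 Å (bond order 0.71).

Go on to the top of the path. Where does the transition state lie? The transition state lies at 51% of the stretch of the path in which the bonds change. How far has S9-C8 come by then? S9-C8 reaches half of its change at 50% of that stretch. The blind forecast that the transition state would be early does not hold: judged by how far the bond changes have come, the transition state is central.

How high is that top? The climb to it comes out as an 8.4 kcal/mol barrier in electronic energy above the minimum at the reactant end of the path at B3LYP-D3(BJ)/def2-SVP in the gas phase. Beside that stands a 13.5 kcal/mol barrier in electronic energy above the minimum at the reactant end of the path at ωB97M-V/def2-TZVP//B3LYP-D3(BJ)/def2-SVP in the gas phase. The blind forecast of 21.0 kcal/mol for the barrier in electronic energy above the minimum at the reactant end of the path at B3LYP-D3(BJ)/def2-SVP in the gas phase was 12.6 kcal/mol too high.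

On the shape of the path, the blind forecast that the path would run in one stage holds: along the path the bonds change in one stage.

Now pass the top and look at S9-C8 once more. What is left of it? At 97% of the stretch of the path in which the bonds change the electronic energy at B3LYP-D3(BJ)/def2-SVP in the gas phase is 0.7 kcal/mol above the minimum at the reactant end of the path, with S9-C8 at 2.84 Å (bond order 0.16). The point at 97% of that stretch is not the path's end: its energy stands 15.6 kcal/mol above the minimum at the product end of the path. The calculation gives a reaction energy in electronic energy between the minima at the two ends of the path at B3LYP-D3(BJ)/def2-SVP in the gas phase that comes to -14.9 kcal/mol.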